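The question is which bonds change in `C=C=[C:3](C)/[C:6](=[CH:5]\O)[NH2:1]>>C=C=[C:3](C)[CH:5](O)[C-:6]=[NH2+:1]` and what barrier this step carries. The steps of its class are taken from two public data sets and computed anew: those in which the same pattern of bonds between the same elements forms, breaks and changes in order.

C6 carries the amino group through N1, and N1 bears two hydrogens. Its neighbour C5, joined to C6 by the drawn double bond, carries one hydrogen and a hydroxy group. The third neighbour of C6 is C3, which bears a methyl group and is the substituted end of an allene; the chain runs on through the central allene carbon to a methylene end. The reactant is an open-chain alkene with the amino group and the allene unit on one of its carbons and the hydroxy group on the other. It has no ring and no formal charge.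

Four bonds between the labelled atoms change. C3-C5 forms, so the allene unit gains C5 as its point of attachment. C6-C3 breaks, and the allene unit is lost from C6. C6-C5 drops to a single bond. C6-N1 rises to a double bond. The two double bonds of the allene and the methyl group on C3 stand as drawn on both sides, and no hydrogen changes its atom.

In the product C5 is a saturated carbon bearing the hydroxy group, one hydrogen, C3 and C6. C6 has two neighbours, C5 and N1, bears no hydrogen and carries a formal negative charge, while N1 carries a formal positive charge. At the saddle point C3, C5 and C6 form a three-membered ring, and C6-N1 lies outside it.

The geometries come from B3LYP-D3(BJ)/def2-SVP; the barriers, electronic energies in the gas phase, count from the minimum at the reactant end of the path. Between B3LYP/def2-SVP and B3LYP-D3(BJ)/def2-SVP this step's barrier moves by 0.0 kcal/mol: from 62.0 kcal/mol to 62.0 kcal/mol. Of its class 116 steps are computed alike: for them that move has a median of -0.1 kcal/mol, and eight of ten lie between -0.6 kcal/mol and +0.3 kcal/mol: this step lies inside that span. The class's median move, -0.1 kcal/mol, is small: what counts on a next step of this class computed alike is the allowance: the barrier at B3LYP/def2-SVP with the median added came within 0.5 kcal/mol of the barrier at B3LYP-D3(BJ)/def2-SVP in eight of ten or more of these steps. On this step itself 62.0 kcal/mol with the median added gives 61.9 kcal/mol, 0.1 kcal/mol from the 62.0 kcal/mol at B3LYP-D3(BJ)/def2-SVP: within that allowance; with nothing added the two barriers lie 0.0 kcal/mol apart; this step is itself among the 116 steps counted.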